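Two bonds have to be made in `C[C:5]#[N+:8][CH2-:1].CN(C)C(=O)[C:6]#[N:4]>>CN(C)C(=O)[C:6]1=[N:4][CH2:1][N:8]=[C:5]1C`: C5-C6 and C1-N4. Nothing in the drawing comes apart entirely, yet C6-N4 and C5-N8, triple bonds on the left, are drawn double on the right. As drawn, from left to right, this step is a 1,3-dipolar cycloaddition of a nitrile ylide to a nitrile. Partner A is `[CH2-:1][N+:8]#[C:5]C`, which bears C1, C5 and N8, and partner B is `CN(C)C(=O)[C:6]#[N:4]`, which bears N4 and C6.

Partner A has a methylene carbon, C1, on one side of N8, and on the other side C5, which carries a methyl group. Partner B has the dimethylamide group on C6, and N4 is the bare end of the cyano group. The drawn product is a ring of five atoms.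

What has to be known before any height is mentioned? How far have the new bonds come at the saddle point, which partner hands over charge, and what does it cost to bend each one?

Start with distances. The saddle point has lengths of 2.24 Å for C5-C6 and 2.73 Å for C1-N4 at the transition state. The finished ring has C5-C6 at 1.50 Å at the product end of the path and C1-N4 at 1.45 Å. And how much bond does each distance carry? The bond orders are of Wiberg's kind, in the IAO basis and the charges are IAO charges, at B3LYP-D3(BJ)/def2-SVP. C5-C6 stands at 24% of its change in bond order at the transition state, and C1-N4 stands at 13% of its change in bond order. The two forming bonds have made 18% of their change in bond order on average. Two of the bonds already in place stand at a bond order of 2.62 for C6-N4 and a bond order of 1.57 for C1-N8. Where does that put the saddle point between the two ends? The saddle point is early.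

Which partner is giving electrons? Partner A has given up 0.23 e of charge at the transition state, and partner B has taken up 0.23 e of charge at the transition state. What do the frontier orbitals show? The gap from the HOMO of partner B to the LUMO of partner A at B3LYP-D3(BJ)/def2-SVP, 7.3 eV, is larger than the gap from the HOMO of partner A to the LUMO of partner B at B3LYP-D3(BJ)/def2-SVP, 3.9 eV.

Now the energies. What follows is electronic energy at ωB97M-V/def2-TZVP on geometries from B3LYP-D3(BJ)/def2-SVP in the gas phase wherever nothing else is named, with each barrier counted from the separated molecules. What does the bending cost? The electronic distortion energy of partner A at B3LYP-D3(BJ)/def2-SVP in the gas phase, 5.6 kcal/mol, is smaller than that of partner B, 8.8 kcal/mol. Set against it stands an electronic interaction energy of -15.9 kcal/mol between the two distorted partners at the transition state at B3LYP-D3(BJ)/def2-SVP in the gas phase.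

How high, then, is the barrier? The calculation gives a barrier of 1.7 kcal/mol in electronic energy above the separated molecules at ωB97M-V/def2-TZVP//B3LYP-D3(BJ)/def2-SVP in the gas phase. The second count of the climb is a barrier of 9.6 kcal/mol in electronic energy above the complex of the two partners at ωB97M-V/def2-TZVP//B3LYP-D3(BJ)/def2-SVP in the gas phase. Where does the step end? It ends with a reaction energy of -69.3 kcal/mol in electronic energy between the separate, relaxed molecules of the two sides at ωB97M-V/def2-TZVP//B3LYP-D3(BJ)/def2-SVP in the gas phase.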